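`FC(F)(F)c1cccc(-c2ccc[c:8]([N:2]=[N+:4]=[N-:6])[n:5]2)c1`

Which bonds have to be made and which broken among N5, N6, C8, N2 and N4 in `FC(F)(F)c1cccc(-c2ccc[c:8]([N:2]=[N+:4]=[N-:6])[n:5]2)c1>>FC(F)(F)c1cccc(-c2ccc[c:8]3[n:2][n:4][n:6][n:5]23)c1`? As drawn, from left to right, this step is an azide-tetrazole ring closure.

What changes between these atoms? The bond to be made is N5-N6, which joins the end nitrogen of the azide group to the nitrogen of the six-membered ring. C8-N2, a single bond to the azide group in the reactant, gains double-bond character in the product. N4-N6 is present on both sides of the arrow. Nothing in the drawing is cut: every bond of the reactant has its counterpart in the product. One molecule goes in, one molecule comes out, and no hydrogen moves.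

What is the reactant? The molecule `[N-]=[N+]=Nc1cccc(-c2cccc(C(F)(F)F)c2)n1` is a pyridine with two substituents, one on each carbon beside the ring nitrogen. One is the azide group. The other is a phenyl group with a trifluoromethyl group in the meta position.

What stands on and beside the reacting atoms? C8 carries the azide group through N2, and its ring neighbours are N5 and a carbon bearing hydrogen. N5 carries no substituent of its own. Its two neighbours in the reactant are C8 and the ring carbon that bears the aryl group, so that group stands one atom away from N5. Along the azide chain, N2 is bonded to C8 and N4. N4 carries a formal positive charge, and N6, at the open end of the chain, carries a formal negative charge.

What is the product? The molecule `FC(F)(F)c1cccc(-c2ccc[c:8]3[n:2][n:4][n:6][n:5]23)c1` has no formal charges as drawn. N6 is now bonded to both N4 and N5, and N5 has three ring bonds, to C8, to N6 and to the carbon with the aryl group. The atoms C8, N2, N4, N6 and N5 make up a closed ring. That tetrazole ring has five members and is fused to the six-membered ring. The phenyl ring and the trifluoromethyl group keep all their bonds, and they stay attached at the same carbon.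

How far has N5-N6 come at the saddle point of this ring closure, and where does that place the step among others of its class?

Counted from the minimum at the reactant end of the path, the energies are electronic, at B3LYP-D3(BJ)/def2-SVP in the gas phase; how far a bond has come is measured by the share made of its change in Wiberg bond order from end to end of the path. The step has a barrier of 21.0 kcal/mol and a reaction energy of +3.7 kcal/mol. The saddle point in numbers: N5-N6 1.96 Å (bond order 0.47).

39%: so far the forming bond has come at the saddle point; over 382 steps of the class, computed alike, the median is 36%, and the middle eight tenths run from 23% to 39%: this step lies at the upper edge of that span, within a point of its end. Halved at the median of their reaction energies, +0.9 kcal/mol, these steps show a median of 25% at the saddle points of the half with the lower reaction energies and of 38% in the other half: in this class the bonds have come less far at the saddle points of the steps with the lower reaction energies; this step is of the half with the higher reaction energies. Three classes, computed alike and ordered by their median reaction energies, each with that median and, behind it, the median of how far the bonds have come at its saddle points: 166 steps of the kind a 1,3-dipolar cycloaddition of a nitrile ylide to an alkene: -61.9 kcal/mol, 23%; 209 steps of the kind a four-electron ring opening of a 2H-oxete: -27.6 kcal/mol, 48%; this step's own class, 382 steps: +0.9 kcal/mol, 36%. In this step's class the bonds have come within 13 points of the class's median in eight of ten or more of the steps: so much to allow for on a next step of the class; less far the lower that next step's reaction energy. With the geometries unchanged, a better level, ωB97M-V/def2-TZVP, gives this step a reaction energy of -2.2 kcal/mol. In electronic energy the step is therefore downhill, not uphill. At ωB97M-V/def2-TZVP the median reaction energy for this step's class would be about -5 kcal/mol in place of +0.9 kcal/mol, so over half of the steps counted for it are downhill, not uphill. At ωB97M-V/def2-TZVP the median reaction energy for the 1,3-dipolar cycloaddition of a nitrile ylide to an alkene would be about -70 kcal/mol in place of -61.9 kcal/mol.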